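The question: in `N#CC[C:6]#[N+:8][S-:3].C[C:7](C)=[N:2]CC#N>>C[C:7]1(C)[S:3][N:8]=[C:6](CC#N)[N:2]1CC#N`, what is each molecule, which bonds change, and where does this step stand within its class?

The step drawn here, read from left to right, is a 1,3-dipolar cycloaddition of a nitrile sulfide to an imine.

C6-N2 and S3-C7 are the two bonds to be made, and no atom leaves a partner. C6-N8 is drawn triple on the reactant side and double on the product side, and N2-C7 drops to a single bond.

The nitrile sulfide is a chain of three atoms, C6, N8 and S3. C6 carries a cyanomethyl group, N8 bears the formal positive charge, and the terminal S3 bears the formal negative charge. In the imine, C7 carries two methyl groups and no hydrogen, while N2 carries a cyanomethyl group.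

The product is a five-membered ring of S3, N8, C6, N2 and C7, with no formal charges. S3 is singly bonded to N8 and to C7. C7 stands between S3 and N2 and holds both methyl groups. N2 has three single bonds, to C6, to C7 and to its cyanomethyl group. The two cyanomethyl groups stand on neighbouring ring atoms, C6 and N2.

The geometries come from B3LYP-D3(BJ)/def2-SVP and stay the same at both levels; the energies are electronic, in the gas phase; a reaction energy is the difference between the separate, relaxed molecules of the two sides.

For this step the calculation gives a reaction energy of -48.2 kcal/mol at B3LYP-D3(BJ)/def2-SVP and of -42.6 kcal/mol at B3LYP-D3(BJ)/def2-TZVP: the reaction energy shifts by +5.6 kcal/mol.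

For this class (69 counted steps), the median shift is +5.1 kcal/mol, with eight of ten between +3.6 kcal/mol and +6.6 kcal/mol; among those counted, this step lies inside that span.

For a further step of this class, the class's rule gives its reaction energy at B3LYP-D3(BJ)/def2-TZVP as the one at B3LYP-D3(BJ)/def2-SVP plus 5.1 kcal/mol; the margin is 1.5 kcal/mol, as far as that span reaches from the median; that margin is on the change of level alone.

On this step: -48.2 kcal/mol plus 5.1 kcal/mol gives -43.1 kcal/mol; the calculation at B3LYP-D3(BJ)/def2-TZVP has -42.6 kcal/mol, 0.5 kcal/mol away, inside the margin. B3LYP-D3(BJ)/def2-TZVP puts this step's reaction energy too high: on the same geometries ωB97M-V/def2-TZVP gives -52.6 kcal/mol.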